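`C/[N:3]=[N+:5](\C)[N-:6]c1ccccc1Cl.Cl[C:8]#[CH:4]>>C[N:3]1[N:5](C)[N:6](c2ccccc2Cl)[CH:4]=[C:8]1Cl`

`C/[N:3]=[N+:5](\C)[N-:6]C(=O)C(F)(F)F.Cl[C:8]#[CH:4]>>C[N:3]1[N:5](C)[N:6](C(=O)C(F)(F)F)[CH:4]=[C:8]1Cl`

As drawn, from left to right, either reaction is a 1,3-dipolar cycloaddition of an azimine to an alkyne.

The 2-chlorophenyl member and the trifluoroacetyl member share the alkyne, in which C8 carries a chlorine atom and C4 carries a hydrogen atom. They also share the core of the azimine, a chain of three nitrogen atoms, N3, N5 and N6. N3 and N5 each bear a methyl group and are joined by a double bond. N5 has a formal positive charge. N6, joined to N5 by a single bond, has a formal negative charge. In both reactions two bonds form: N3-C8 forms at the chlorine-bearing carbon of the alkyne, and N6-C4 forms at the hydrogen-bearing carbon. As drawn, no pair of bonded atoms comes apart. N3-N5 drops to a single bond, and C8-C4 drops to a double bond.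

The one group that differs stands on N6, an atom at which a new bond forms. In the 2-chlorophenyl member, N6 is bonded to a benzene ring that carries chlorine on the carbon adjacent to the point of attachment. In the trifluoroacetyl member, N6 is bonded to a carbonyl carbon, and that carbon bears a trifluoromethyl group. Each product is a neutral five-membered ring of N3, N5, N6, C4 and C8, with methyl groups on N3 and N5, chlorine on C8, hydrogen on C4 and the varied group on N6.

One set of geometries, from B3LYP-D3(BJ)/def2-SVP, serves both levels; at 1.0 kcal/mol or less a gap counts as too close to call; either member's barrier starts from the separated molecules; electronic energy and the gas phase apply to every barrier here.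

The 2-chlorophenyl member comes to a barrier of 23.0 kcal/mol at M06-2X/def2-TZVP, the trifluoroacetyl member to one of 14.2 kcal/mol: the trifluoroacetyl member has the lower barrier, by 8.8 kcal/mol.

At ωB97M-V/def2-TZVP, the 2-chlorophenyl member has a barrier of 21.6 kcal/mol and the trifluoroacetyl member one of 12.5 kcal/mol; between the two lies a gap of 9.1 kcal/mol, the trifluoroacetyl member being the lower.

The change from M06-2X/def2-TZVP to ωB97M-V/def2-TZVP moves the 2-chlorophenyl member's barrier by -1.4 kcal/mol and the trifluoroacetyl member's by -1.7 kcal/mol; taken as the trifluoroacetyl member's barrier less the 2-chlorophenyl member's, the gap is -8.8 kcal/mol at M06-2X/def2-TZVP and -9.1 kcal/mol at ωB97M-V/def2-TZVP, a move of 0.3 kcal/mol.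

Among 570 counted pairs that 377 reactions of the class form, the sizes of the moves have these medians: 1.0 kcal/mol for a barrier, 0.4 kcal/mol for a gap; for eight of ten gaps the move is 0.8 kcal/mol or less; among the 402 pairs with a called gap at M06-2X/def2-TZVP the order is the same at ωB97M-V/def2-TZVP for 358, the other way round for none and too close to call for 44; this pair is among those counted.

Should a further pair of this class come up, carry the gap over from M06-2X/def2-TZVP to ωB97M-V/def2-TZVP unchanged and allow 0.8 kcal/mol, which covers eight cases of ten; the barriers themselves move at least twice as far: 1.0 kcal/mol in the median against 0.4 kcal/mol; the 0.8 kcal/mol comes from the spread of the gaps' moves and says nothing of the error of either level.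

This pair's gap moves by 0.3 kcal/mol, within the allowance of 0.8 kcal/mol; and the order stands: the lower barrier is the trifluoroacetyl member's at M06-2X/def2-TZVP and at ωB97M-V/def2-TZVP.

How often such an estimate holds was counted on some computed cases of the class; for further cases it may hold less often.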